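The groups on the reacting atoms can be read from the reaction as drawn, `COc1ccccc1[C:5]1([C:6](=O)[N:7]=[N+:8]=[N-:1])CC1>>COc1ccccc1[C:5]1([N:7]=[C:6]=O)CC1.[N:8]#[N:1]`: C5 carries an aryl group and the carbonyl carbon C6 and is a member of a cyclopropane ring, while C6 bears the carbonyl oxygen and the azide chain through N7. As drawn, from left to right, this step is a Curtius rearrangement. The left side holds one molecule, the acyl azide `COc1ccccc1[C:5]1([C:6](=O)[N:7]=[N+:8]=[N-:1])CC1`. Its aryl group is a benzene ring with a methoxy group on the ring carbon next to the one bonded to C5, and the other two members of the cyclopropane ring are methylene groups. The azide chain runs from N7 through N8 to N1: N7 is singly bonded to C6 and doubly bonded to N8, N8 carries a formal positive charge, N1 carries a formal negative charge, and N8-N1 is drawn as a double bond. The right side holds two molecules, the isocyanate `COc1ccccc1[C:5]1([N:7]=[C:6]=O)CC1` and dinitrogen `[N:8]#[N:1]`. The dinitrogen consists of N8 and N1, joined by a triple bond and free of formal charges. C5-N7 is the new bond, and it places the isocyanate nitrogen on the ring carbon that held the carbonyl carbon on the left. C5-C6 breaks, and N7-N8 breaks. C6-N7 rises to a double bond, and C6 ends up doubly bonded to both N7 and its oxygen. Both levels are run on one set of geometries, from B3LYP-D3(BJ)/def2-SVP; by reaction energy is meant the difference between the separate, relaxed molecules of the two sides; the comparison is of electronic energies in the gas phase. For this step the calculation gives a reaction energy of -44.5 kcal/mol at B3LYP/def2-SVP and of -41.4 kcal/mol at B3LYP-D3(BJ)/def2-SVP; the shift is +3.1 kcal/mol. Over 224 counted steps of this class, the shift has a median of +3.2 kcal/mol, eight of ten from +2.4 kcal/mol to +3.8 kcal/mol; among those counted, this step lies inside that span. For a further step of this class, add 3.2 kcal/mol to the value at B3LYP/def2-SVP, and the result estimates its reaction energy at B3LYP-D3(BJ)/def2-SVP, allowing 0.8 kcal/mol (how far the span above reaches from its median); such a margin covers the move from one level to the other and says nothing of the error left at the second. Worked on this step, -44.5 kcal/mol plus 3.2 kcal/mol makes -41.3 kcal/mol; the calculation at B3LYP-D3(BJ)/def2-SVP has -41.4 kcal/mol, a gap of 0.1 kcal/mol, inside the margin. This step's reaction energy is better taken from ωB97M-V/def2-TZVP, which on the same geometries gives -50.6 kcal/mol.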